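Look at what sits on the reacting atoms of `C[C:3](=[O:7])[N:1]([SiH3:2])CC#N`. N1 carries a silyl group, a cyanomethyl group and the carbonyl carbon C3. C3 carries a methyl group and O7. What happens to them? You can write the whole step as `C[C:3](=[O:7])[N:1](CC#N)[SiH3:2]>>C/[C:3]([O:7][SiH3:2])=[N:1]\CC#N`. Si2-N1 breaks and Si2-O7 forms. C3-O7 drops to a single bond and N1-C3 rises to a double bond. As drawn, from left to right, this step is a 1,3-shift of a silyl group from nitrogen to oxygen.

What should you expect before seeing any number? The forecaster pictured silicon bridging nitrogen and oxygen at once. It reasoned that silicon would tolerate that geometry well, but that the amide unit would have to be partly disrupted on the way. On the energy balance, the forecaster reasoned that silicon would prefer oxygen over nitrogen because the silicon-oxygen bond would be stronger. The forecaster expected the cyanomethyl group to reduce the stabilisation of the amide form. It concluded that the product with silicon on oxygen would lie below the reactant.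

How high is the climb, then? The level is ωB97M-V/def2-TZVP//B3LYP-D3(BJ)/def2-SVP in the gas phase and the energies are given in electronic energy, unless something else is named; a barrier is counted from the reactant at its lowest located minimum. With that settled, the calculation arrives at a barrier of 11.6 kcal/mol in electronic energy above the reactant at its lowest located minimum at ωB97M-V/def2-TZVP//B3LYP-D3(BJ)/def2-SVP in the gas phase. The blind forecast of 24.0 kcal/mol for the barrier in electronic energy above the reactant at its lowest located minimum at ωB97M-V/def2-TZVP//B3LYP-D3(BJ)/def2-SVP in the gas phase was 12.4 kcal/mol too high.

Does that number depend on the method? Keep the same geometries and change the level. The barrier in electronic energy above the reactant at its lowest located minimum in the gas phase, always with the saddle point and the minima on both sides as optimised at B3LYP-D3(BJ)/def2-SVP, comes to 14.0 kcal/mol at B3LYP-D3(BJ)/def2-SVP, 11.9 kcal/mol at B3LYP/6-31G(d), 12.8 kcal/mol at M06-2X/def2-TZVP, 12.4 kcal/mol at PBE0-D3(BJ)/def2-SVP and 11.6 kcal/mol at ωB97M-V/def2-TZVP. How far does each one step away from the level of the geometries? Take them one at a time. Set against B3LYP-D3(BJ)/def2-SVP, B3LYP/6-31G(d)//B3LYP-D3(BJ)/def2-SVP lowers the barrier, counted from the reactant at its lowest located minimum, by 2.1 kcal/mol, both in electronic energy in the gas phase. Next, set against B3LYP-D3(BJ)/def2-SVP, M06-2X/def2-TZVP//B3LYP-D3(BJ)/def2-SVP lowers the barrier, counted from the reactant at its lowest located minimum, by 1.2 kcal/mol, both in electronic energy in the gas phase. Then, set against B3LYP-D3(BJ)/def2-SVP, PBE0-D3(BJ)/def2-SVP//B3LYP-D3(BJ)/def2-SVP lowers the barrier, counted from the reactant at its lowest located minimum, by 1.6 kcal/mol, both in electronic energy in the gas phase.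

What about a continuum around the molecule? Four settings answer that. Going from the gas phase to a conductor-like polarizable continuum model of acetonitrile at B3LYP-D3(BJ)/def2-SVP, in electronic energy, moves the barrier, counted from the reactant at its lowest located minimum, by 0.6 kcal/mol, which counts as about the same. Next, going from the gas phase to the SMD (solvation model based on density) continuum model of acetonitrile at B3LYP-D3(BJ)/def2-SVP, in electronic energy, moves the barrier, counted from the reactant at its lowest located minimum, by 0.1 kcal/mol, which counts as about the same. Then, going from the gas phase to a conductor-like polarizable continuum model of toluene at B3LYP-D3(BJ)/def2-SVP, in electronic energy, moves the barrier, counted from the reactant at its lowest located minimum, by 0.3 kcal/mol, which counts as about the same. Finally, going from the gas phase to the SMD (solvation model based on density) continuum model of toluene at B3LYP-D3(BJ)/def2-SVP, in electronic energy, moves the barrier, counted from the reactant at its lowest located minimum, by 0.0 kcal/mol, which counts as about the same.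

Where does the step lead? It ends with a reaction energy of 2.0 kcal/mol in electronic energy between the minima at the two ends of the path at ωB97M-V/def2-TZVP//B3LYP-D3(BJ)/def2-SVP in the gas phase. Beside it stands a reaction energy of 4.7 kcal/mol in electronic energy between the minima at the two ends of the path at B3LYP-D3(BJ)/def2-SVP in the gas phase. You can also quote a reaction energy of 2.0 kcal/mol in electronic energy between the separate, relaxed molecules of the two sides at ωB97M-V/def2-TZVP//B3LYP-D3(BJ)/def2-SVP in the gas phase. The blind forecast of -3.0 kcal/mol for the reaction energy in electronic energy between the separate, relaxed molecules of the two sides at ωB97M-V/def2-TZVP//B3LYP-D3(BJ)/def2-SVP in the gas phase was 5.0 kcal/mol too low.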